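Student: If a paper quotes a barrier for this ring closure, how high is that barrier once the level of theory is changed?

Tutor: Let us begin with the molecule as drawn, `C/[N:1]=[C:5](C)/[C:7](N)=[CH:6]\O`. N1 is an imine nitrogen that carries a methyl group and is doubly bonded to C5. C5 bears a methyl group of its own and is singly bonded to C7. C7 carries an amino group and is doubly bonded to C6, and C6 holds one hydrogen and a hydroxyl group. So the four labelled atoms make a chain with two double bonds, N1 at one end and C6 at the other.

Now look at the product, `C[N:1]1[C:5](C)=[C:7](N)[C@@H:6]1O`. The two chain ends are joined: C6-N1 forms. C5-N1 drops to a single bond, C7-C6 drops to a single bond, and C7-C5 rises to a double bond. C6 keeps its hydroxyl group and its hydrogen and becomes a stereocentre next to the ring nitrogen. At the saddle point the reacting atoms form a ring of four atoms.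

The saddle point and the minima on both sides of it were optimised at B3LYP-D3(BJ)/def2-SVP in the gas phase. Every other level is a single point on those same geometries. That leaves the questions you asked. How high is the climb from the open chain to the saddle point? How much does that number move from one level to another? To speak of energies we need a convention: what follows is electronic energy at B3LYP-D3(BJ)/def2-SVP in the gas phase wherever nothing else is named, with each barrier counted from the minimum at the reactant end of the path.

For the climb itself, the calculation gives a barrier in electronic energy above the minimum at the reactant end of the path at B3LYP-D3(BJ)/def2-SVP in the gas phase that comes to 57.9 kcal/mol. For the ring against the open chain, it gives a reaction energy of 28.0 kcal/mol in electronic energy between the minima at the two ends of the path at B3LYP-D3(BJ)/def2-SVP in the gas phase.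

Take the closest relative by name next, with the basis set kept. The calculation gives a barrier in electronic energy above the minimum at the reactant end of the path at B3LYP/def2-SVP//B3LYP-D3(BJ)/def2-SVP in the gas phase that comes to 57.4 kcal/mol. Set against the geometry's own level, going from B3LYP-D3(BJ)/def2-SVP to B3LYP/def2-SVP//B3LYP-D3(BJ)/def2-SVP, in electronic energy in the gas phase, moves the barrier, counted from the minimum at the reactant end of the path, by 0.5 kcal/mol, which counts as about the same. The product end comes out with a reaction energy of 27.0 kcal/mol in electronic energy between the minima at the two ends of the path at B3LYP/def2-SVP//B3LYP-D3(BJ)/def2-SVP in the gas phase.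

Then come the two levels with another basis set. For one of them the calculation gives a barrier in electronic energy above the minimum at the reactant end of the path at M06-2X/def2-TZVP//B3LYP-D3(BJ)/def2-SVP in the gas phase that comes to 57.1 kcal/mol, and going from B3LYP-D3(BJ)/def2-SVP to M06-2X/def2-TZVP//B3LYP-D3(BJ)/def2-SVP, in electronic energy in the gas phase, moves the barrier, counted from the minimum at the reactant end of the path, by 0.8 kcal/mol, which counts as about the same. Its value for the product end is a reaction energy of 21.9 kcal/mol in electronic energy between the minima at the two ends of the path at M06-2X/def2-TZVP//B3LYP-D3(BJ)/def2-SVP in the gas phase.

For the remaining level the calculation gives a barrier in electronic energy above the minimum at the reactant end of the path at ωB97M-V/def2-TZVP//B3LYP-D3(BJ)/def2-SVP in the gas phase that comes to 55.5 kcal/mol. Beside it stands a reaction energy of 21.4 kcal/mol in electronic energy between the minima at the two ends of the path at ωB97M-V/def2-TZVP//B3LYP-D3(BJ)/def2-SVP in the gas phase. As for your question about the barrier, going from B3LYP-D3(BJ)/def2-SVP to ωB97M-V/def2-TZVP//B3LYP-D3(BJ)/def2-SVP, in electronic energy in the gas phase, lowers the barrier, counted from the minimum at the reactant end of the path, by 2.4 kcal/mol.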